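What did the forecaster have to go on? It had the drawn reactant `C=C1CN1C(N)=O`, the drawn product `C=C=NCC(N)=O`, and the list of bonds that change. It had no geometry, no energy and no bond order of the saddle point. The labelled reaction is `C=[C:2]1[N:1]([C:5](N)=O)[CH2:7]1>>C=[C:2]=[N:1][CH2:7][C:5](N)=O`. In the reactant N1, C2 and C7 make up a three-membered ring, C2 carries an exocyclic methylene group, and N1 carries the carbamoyl carbon C5. In the product the ring is gone and C5 sits on C7. Accordingly C7-C5 forms, C7-C2 breaks and N1-C5 breaks.

How did the reasoning run from there? The forecaster reasoned that opening the small ring should help the reaction along. It thought that giving up the amide bond would cost energy, and that the new bond to C5 should still be weak at the saddle point. The forecaster argued that two bonds break while only one forms, and that the migrating carbon would have to pass through a four-centre arrangement. A barrier above that of a plain ring opening was therefore expected. For the geometry, the forecaster pictured the ring bond C7-C2 as stretched a good way yet still present, since it thought that the cumulated product end should develop before the shift is completed. The bond N1-C5 was expected to be lengthened to an intermediate degree, since the forecaster assumed that nitrogen would still keep the acyl group while C7 approaches. The forecaster judged that gains and costs would roughly balance, and it expected a central transition state.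

Which quantity has to be known at the outset? The geometry of the saddle point, where the reacting atoms form a ring of four atoms. How long is the ring bond there? The optimised structures have C7-C2 measuring 1.47 Å at the reactant end of the path and C7-C2 measuring 1.52 Å at the transition state. On that distance, the forecast of 2.20 Å for C7-C2 is 0.68 Å longer than the calculated value. What about the bond from nitrogen to the carbamoyl carbon? Here the calculation finds N1-C5 measuring 1.41 Å at the reactant end of the path and N1-C5 measuring 1.89 Å at the transition state. The forecast of 1.92 Å for N1-C5 is 0.03 Å longer than the calculated value and counts as a hit. The new bond is then found with C7-C5 measuring 1.79 Å, against C7-C5 measuring 1.53 Å at the product end of the path.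

Lengths alone do not say how far each bond has changed, and for that a definition is needed: the bond orders are of Wiberg's kind, in the IAO basis and the charges are IAO charges, at B3LYP-D3(BJ)/def2-SVP. On this measure N1-C5 stands at 66% of its change in bond order at the transition state, and C7-C5 stands at 55% of its change in bond order. For the ring bond, C7-C2 stands at 17% of its change in bond order. As for the sequence, along the path N1-C5 changes before C7-C2, and along the path C7-C2 lags behind C7-C5. Is there more than one phase to the motion? In the computed profile the path has a single stage. How far along is the saddle point as a whole? On average the three forming and breaking bonds stand at 46% of their change in bond order at the transition state. Regarding its place on the path, the blind forecast that the transition state would be central holds: the transition state is central.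

What remains is the height of the climb, and that needs a convention: unless something else is named, an energy here is an electronic energy at M06-2X/def2-TZVP on geometries from B3LYP-D3(BJ)/def2-SVP in the gas phase, and a barrier is counted from the minimum at the reactant end of the path. The two ends of the path are separated by a reaction energy of -11.4 kcal/mol in electronic energy between the minima at the two ends of the path at M06-2X/def2-TZVP//B3LYP-D3(BJ)/def2-SVP in the gas phase. The saddle point itself comes out with a barrier of 68.2 kcal/mol in electronic energy above the minimum at the reactant end of the path at M06-2X/def2-TZVP//B3LYP-D3(BJ)/def2-SVP in the gas phase. Set against this number, the blind forecast of 41.0 kcal/mol for the barrier in electronic energy above the minimum at the reactant end of the path at M06-2X/def2-TZVP//B3LYP-D3(BJ)/def2-SVP in the gas phase lies 27.2 kcal/mol under the calculated value.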